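Let me start with what is drawn. The azide is `O=[N+]([O-])c1ccc([N:4]=[N+:2]=[N-:8])cc1`. It is a chain of three nitrogens, N4, N2 and N8. N4 carries a benzene ring, and that ring has a nitro group across from N4. N2 is the middle atom. N8 is the terminal atom and carries no substituent. The alkyne is `COC(=O)C[C:5]#[CH:3]`. C5 carries a methylene group, and that methylene leads to a methyl ester. C3 is the terminal carbon and carries a hydrogen. So each partner has one substituted end and one bare end.

Two ends can meet two ends in two ways, and I write out both. The substituted carbon at terminal nitrogen path is `O=[N+]([O-])c1ccc([N:4]=[N+:2]=[N-:8])cc1.COC(=O)C[C:5]#[CH:3]>>COC(=O)C[c:5]1[n:8][n:2][n:4](-c2ccc([N+](=O)[O-])cc2)[cH:3]1`. Here N8-C5 forms and N4-C3 forms. The product is `COC(=O)C[c:5]1[cH:3][n:4](-c2ccc([N+](=O)[O-])cc2)[n:2][n:8]1`, a five-membered ring. In that ring C3 stands between N4 and C5, so the nitrophenyl ring and the ester arm sit on atoms that are not neighbours.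

The substituted carbon at substituted nitrogen path is `O=[N+]([O-])c1ccc([N:4]=[N+:2]=[N-:8])cc1.COC(=O)C[C:5]#[CH:3]>>COC(=O)C[c:5]1[n:4](-c2ccc([N+](=O)[O-])cc2)[n:2][n:8][cH:3]1`. Here N4-C5 forms and N8-C3 forms. The product is `COC(=O)C[c:5]1[cH:3][n:8][n:2][n:4]1-c1ccc([N+](=O)[O-])cc1`. Now N4 and C5 are directly bonded, so the nitrophenyl ring and the ester arm sit on neighbouring ring atoms. The atoms are the same in both paths. Only the pairing differs.

Before I touch any energy, I take up what a forecaster reasoned from these structures. The forecaster thought that the electronic bias between the two pairings would be real but small. The forecaster reasoned that an ester one carbon removed from the triple bond would polarise it only weakly. The forecaster pictured the nitrophenyl ring and the ester arm brought side by side at a forming N4-C5 bond. The forecaster expected that this placing would outweigh the weak bias. The forecaster expected that the substituted carbon at terminal nitrogen path would have the lower barrier. The forecaster guessed a size for the gap as well.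

Energies are given in electronic energy at ωB97M-V/def2-TZVP//B3LYP-D3(BJ)/def2-SVP in the gas phase and a barrier is counted from the separated molecules, unless something else is named. The blind forecast that the substituted carbon at terminal nitrogen path would have the lower barrier does not hold: the barrier in electronic energy above the separated molecules at ωB97M-V/def2-TZVP//B3LYP-D3(BJ)/def2-SVP in the gas phase on the substituted carbon at terminal nitrogen path, 18.8 kcal/mol, is higher than that on the substituted carbon at substituted nitrogen path, 17.0 kcal/mol. As for the size of the gap, the blind forecast of 1.2 kcal/mol for the gap by which the substituted carbon at terminal nitrogen path would lie below the other, both barriers taken in electronic energy above the separated molecules at ωB97M-V/def2-TZVP//B3LYP-D3(BJ)/def2-SVP in the gas phase, came out 3.0 kcal/mol too large.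

Now I walk to each saddle point and look at the bonds. I begin with the pairing that puts C5 on N8. The optimised structure has N4-C3 at 2.27 Å and N8-C5 at 2.13 Å at the transition state of the substituted carbon at terminal nitrogen path. Next I ask how far these bonds have come. The bond orders are of Wiberg's kind, in the IAO basis, at B3LYP-D3(BJ)/def2-SVP. For this pairing, on average the two forming bonds stand at 22% of their change in bond order at the transition state of the substituted carbon at terminal nitrogen path. At the transition state of the substituted carbon at terminal nitrogen path, N8-C5 and N4-C3 are about equally far along, with a synchronicity of 0.92 at the transition state of the substituted carbon at terminal nitrogen path.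

I turn to the pairing that puts C5 on N4. The calculation has N4-C5 at 2.28 Å and N8-C3 at 2.08 Å at the transition state of the substituted carbon at substituted nitrogen path. Here on average the two forming bonds stand at 23% of their change in bond order. This saddle point shows a synchronicity of 0.86 at the transition state of the substituted carbon at substituted nitrogen path.

Where do the two saddle points sit along their paths? The transition state is early in both paths.

Now I set the two barriers side by side. The barrier in electronic energy above the separated molecules at ωB97M-V/def2-TZVP//B3LYP-D3(BJ)/def2-SVP in the gas phase of the substituted carbon at substituted nitrogen path lies 1.8 kcal/mol below that of the substituted carbon at terminal nitrogen path. I commit to the verdict: the substituted carbon at substituted nitrogen path is favoured over the substituted carbon at terminal nitrogen path, of the paths computed.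

What sets the two saddle points apart? I take one question at a time. How much bond making has happened at each? The mean share of their change in bond order that the two forming bonds have made at the transition state of the substituted carbon at terminal nitrogen path, 22%, and that at the transition state of the substituted carbon at substituted nitrogen path, 23%, are about the same. How evenly do the two forming bonds share that progress? The synchronicity at the transition state of the substituted carbon at terminal nitrogen path, 0.92, is larger than that at the transition state of the substituted carbon at substituted nitrogen path, 0.86.

I go on to the end of each path, the finished rings. The reaction energy in electronic energy between the separate, relaxed molecules of the two sides at ωB97M-V/def2-TZVP//B3LYP-D3(BJ)/def2-SVP in the gas phase on the substituted carbon at substituted nitrogen path, -71.9 kcal/mol, is higher than that on the substituted carbon at terminal nitrogen path, -74.0 kcal/mol.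

One comparison remains, the barriers once more, with the functional and basis that gave the geometries. The barrier in electronic energy above the separated molecules at B3LYP-D3(BJ)/def2-SVP in the gas phase on the substituted carbon at terminal nitrogen path, 12.7 kcal/mol, is higher than that on the substituted carbon at substituted nitrogen path, 9.8 kcal/mol.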